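Which bonds change in `COC[C@H:1](C)[OH:9].C[CH:7]=[O:4]>>COC[C:1](C)=[O:9].C[CH2:7][OH:4]`, and how high is the barrier of that step?

Start with the bonds: H1-C1 and O9-H9 have to break, and H1-C7 and H9-O4 have to form. The step drawn here, read from left to right, is an uncatalysed transfer of two hydrogens from an alcohol to a carbonyl group.

Take the alcohol on the left, `COC[C@H:1](C)[OH:9]`. Its reacting carbon is C1, a stereocentre as drawn. C1 carries four different groups: a methyl group, a methoxymethyl group, the hydroxyl oxygen O9 and the hydrogen H1. O9 carries H9, the one hydrogen on oxygen in this molecule. The ether oxygen of the methoxymethyl group is bonded to the carbon next to C1. It has no label, and none of its bonds change in this step.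

The partner is acetaldehyde, `C[CH:7]=[O:4]`. Its reacting carbon, C7, carries a methyl group and one hydrogen of its own, and it is double-bonded to O4. O4 carries no hydrogen as drawn. Neither molecule has a ring, and neither carries a formal charge as drawn. Six named atoms take part: C1, O9, H1 and H9 from the alcohol, C7 and O4 from the aldehyde.

The hydrogen on carbon, H1, passes to C7, and the hydrogen on oxygen, H9, passes to O4. C1-O9 rises to a double bond, and C7-O4 drops to a single bond. The new molecules are methoxyacetone, `COC[C:1](C)=[O:9]`, in which C1 is a stereocentre no longer and bears a double bond to O9, and ethanol, `C[CH2:7][OH:4]`, in which C7 bears the former H1 and O4 bears the former H9.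

Barriers from the separated molecules, in electronic energy, in the gas phase, on geometries optimised at B3LYP-D3(BJ)/def2-SVP. This step's barrier is 27.3 kcal/mol at M06-2X/def2-TZVP and 28.6 kcal/mol at ωB97M-V/def2-TZVP: it moves by +1.3 kcal/mol. Among the 92 steps of its class computed alike the median move is +1.3 kcal/mol; between +0.9 kcal/mol and +1.6 kcal/mol lie eight of ten: this step lies inside that span. What to allow for on a next step of this class computed alike: 0.4 kcal/mol around the barrier at M06-2X/def2-TZVP with the class's median added, as in eight of ten or more of these steps. On this step itself 27.3 kcal/mol with the median added gives 28.6 kcal/mol, 0.0 kcal/mol from the 28.6 kcal/mol at ωB97M-V/def2-TZVP: within that allowance; with nothing added the two barriers lie 1.3 kcal/mol apart; this step is one of the 92 steps counted.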